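The drawn reaction is `N(C(=O)/[CH:9]=[CH:7]/c1c(nc2c(c1)cccc2)S(=O)(=O)c1ccc(OC)cc1)O.[cH:5]1[cH:4][cH:6][cH:3]o1>>N(O)C(=O)[C@@H:9]1[C@@H:5]2O[C@@H:3]([CH:6]=[CH:4]2)[C@H:7]1c1c(S(=O)(=O)c2ccc(OC)cc2)nc2ccccc2c1`. In the substrate, C7 and C9 are the two carbons of a trans alkene. C7 is bonded to the quinoline ring, next to the ring carbon that bears the sulfonyl group, and C9 is bonded to the carbonyl carbon of the hydroxamic acid group. In the furan, the ring oxygen is bonded to C3 and C5, and C6 and C4 complete the ring. On the product side, C7-C3 and C9-C5 are new bonds, and the oxygen bridges C3 and C5 across a ring that also holds C4, C6, C7 and C9.

The reaction is a Diels-Alder reaction.

The forecaster had the structures, the changing bonds, the method and the questions, and no number. The forecaster reasoned that furan would be a poor diene because the step would sacrifice the stabilization of its ring. It expected the carbonyl on C9 and the sulfonyl-bearing quinoline on C7 to lower the acceptor orbital of the alkene and to compensate in part. The forecaster thought that dispersion contact between furan and the large aryl sulfone should pull the transition state down. It judged that the ortho sulfonyl aryl group should keep the barrier from falling further.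

For the two forming bonds, the forecaster reasoned that the carbonyl group should make C7 the more electrophilic alkene terminus. It expected negative charge to build on C9 as an enolate-like centre. The forecaster thought the quinoline less able to stabilize charge and expected it to oppose this polarization only in part. The size of the group at C7 was thought to slow the approach somewhat, but the forecaster judged that electronics would win. The forecaster concluded that C7-C3 should be the more advanced bond at the transition state and C9-C5 the less advanced one.

Behind the coordinates and energies stands OrbMol v2, a neural network potential. The potential aims to copy ωB97M-V/def2-TZVPD. A small network trained on related steps at the potential's target DFT level corrected both geometries and energies. The scale is gas-phase electronic energy, from the separate molecules.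

The step as drawn has a barrier that comes to 16.9 kcal/mol. The blind forecast of 15.0 kcal/mol for the barrier turned out 1.9 kcal/mol too low. For the step as a whole, the calculation shows a reaction energy that comes to -15.3 kcal/mol between the separated, relaxed molecules of the two sides. One starting conformer lies behind the barrier.

The bonds come next, and Wiberg bond orders and charges are from GFN2-xTB. The new bonds appear with a bond order of 0.33 for C7-C3 in the transition structure and a bond order of 0.37 for C9-C5. At the alkene, the calculation shows a bond order of 1.42 for C7-C9. Within the furan ring stand a bond order of 1.33 for C3-C6, a bond order of 1.53 for C6-C4 and a bond order of 1.31 for C4-C5.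

For comparison, the new bonds show C7-C3 of length 1.57 Å at the end of the path and a C9-C5 distance of 1.56 Å at the product end of the path. The optimised geometry of the saddle point then has C7-C3 at 2.16 Å at the saddle. The forecast of 2.08 Å for C7-C3 was 0.08 Å too short. Beside this stands a C9-C5 distance of 2.08 Å in the transition state. The forecast of 2.36 Å for C9-C5 was 0.28 Å too long. The guess that C7-C3 would be the more advanced bond did not hold, as C9-C5 is the shorter of the two at the saddle. The carbonyl group on the alkene lies away from the diene (exo), and the other approach is not told here.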